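The bonds to be made and broken in this step lie between the labelled atoms of `CO[CH:4]=[C:7]=O.COC(C)=[C:2]=[O:6]>>CO/C(C)=[C:2]1/[C@H:4](OC)[C:7](=O)[O:6]1`. As drawn, from left to right, this step is a [2+2] cycloaddition of two ketenes to a 4-alkylidene beta-lactone (the diketene type).

Two bonds form, C4-C2 and C7-O6. Neither molecule loses an atom: C4-C7 drops to a single bond, and C2-O6 drops to a single bond. One partner is `CO[CH:4]=[C:7]=O`, methoxyketene. Its ketene carbons are C4 and C7. C4 is the terminal carbon, bearing a methoxy group and a hydrogen, and C7 is the central carbon, doubly bonded to C4 and to its own oxygen. The other partner is `COC(C)=[C:2]=[O:6]`, also a ketene. Its central carbon is C2 and its oxygen is O6, while its terminal carbon carries no label and bears a methoxy group and a methyl group. Each partner thus enters with two cumulated double bonds at its central carbon, and each reacts through one of them: methoxyketene through C4-C7, the other ketene through C2-O6. The central carbon C2 joins the terminal carbon C4, and the oxygen O6 joins the central carbon C7. The double bond between C2 and the unlabelled carbon stays in place, as does the double bond between C7 and its own oxygen.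

The product `CO/C(C)=[C:2]1\[O:6][C:7](=O)[C@H:4]1OC` holds a new four-membered ring of C2, C4, C7 and O6. In it, C4 is a stereocentre with its methoxy group and hydrogen, C7 is the lactone carbonyl carbon, and C2 bears the exocyclic double bond, drawn with one defined geometry.

Geometries from B3LYP-D3(BJ)/def2-SVP; on them electronic energies in the gas phase, barriers from the separated molecules. From B3LYP-D3(BJ)/def2-SVP to ωB97M-V/def2-TZVP this step's barrier goes from 8.4 kcal/mol to 11.7 kcal/mol: by +3.3 kcal/mol. Of its class 266 steps are computed alike: for them that move has a median of +2.4 kcal/mol, and eight of ten lie between +0.7 kcal/mol and +3.4 kcal/mol: this step lies inside that span. In eight of ten or more of these steps the class's median, added to the barrier at B3LYP-D3(BJ)/def2-SVP, gave the barrier at ωB97M-V/def2-TZVP to within 1.7 kcal/mol: on a next step of the class computed alike allow for that much. On this step itself 8.4 kcal/mol with the median added gives 10.8 kcal/mol, 0.9 kcal/mol from the 11.7 kcal/mol at ωB97M-V/def2-TZVP: within that allowance.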